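`C/[CH:1]=[CH:8]/[CH-:7][N+:4]#[C:3]c1cc(F)cc(F)c1>>C[C@H:1]1[CH:8]=[CH:7][N:4]=[C:3]1c1cc(F)cc(F)c1`

`C/[CH:1]=[CH:8]/[CH-:7][N+:4]#[C:3]c1ccc([N+](=O)[O-])cc1>>C[C@@H:1]1[CH:8]=[CH:7][N:4]=[C:3]1c1ccc([N+](=O)[O-])cc1`

The pair shown is made of two reactions of a single class: each time, from left to right as drawn, a 1,5-electrocyclisation of a C-vinyl nitrile ylide.

Both reactions share one reacting skeleton: the chain C1, C8, C7, N4, C3, with a methyl group on C1 and an aryl group on C3. On the left-hand side of each reaction stands an open-chain molecule in which a double bond joins C1 and C8, a triple bond joins N4 and C3, C7 carries a formal negative charge and N4 a formal positive charge. On the right-hand side stands a neutral five-membered ring made of C1, C8, C7, N4 and C3. C3-C1 forms and closes this ring; it is the one new bond between atoms that are unbonded on the left-hand side. C7-C8 rises to a double bond, C8-C1 drops to a single bond, and the carbon-nitrogen triple bond is a carbon-nitrogen double bond on the right-hand side. No link between two atoms is gone, and both formal charges are gone. The one group that is changed is the aryl group: 3,5-difluorophenyl in the 3,5-difluorophenyl member, 4-nitrophenyl in the 4-nitrophenyl member. On each side it sits directly on C3, an atom whose bonds change. The two fluorine atoms, meta to the point of attachment, and the nitro group, para to it, stand further off on the aryl ring.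

What is compared throughout is the electronic reaction energy in the gas phase; right-hand side less left-hand side, taken between the reactant and the product, each at its lowest located minimum: that is either member's reaction energy; structures are not part of the comparison: reactants and products are those optimised at B3LYP-D3(BJ)/def2-SVP for both levels; lower means further towards the negative; at 1.0 kcal/mol or less apart, two reaction energies are too close to call. The 3,5-difluorophenyl member has a reaction energy of -40.0 kcal/mol at B3LYP-D3(BJ)/def2-SVP, the 4-nitrophenyl member one of -39.5 kcal/mol; the two differ by 0.5 kcal/mol: too close to call. At ωB97M-V/def2-TZVP, -49.1 kcal/mol is computed as the reaction energy of the 3,5-difluorophenyl member, -50.2 kcal/mol as that of the 4-nitrophenyl member: a difference of 1.1 kcal/mol, and the 4-nitrophenyl member lies lower. The difference, the 4-nitrophenyl member's reaction energy less the 3,5-difluorophenyl member's, is itself a reaction energy: that of a formal exchange, the 4-nitrophenyl member's reaction run forwards and the 3,5-difluorophenyl member's run backwards. Putting ωB97M-V/def2-TZVP in place of B3LYP-D3(BJ)/def2-SVP shifts the 3,5-difluorophenyl member's reaction energy by -9.1 kcal/mol and the 4-nitrophenyl member's by -10.7 kcal/mol; that takes the difference from +0.5 kcal/mol to -1.1 kcal/mol: a change of 1.6 kcal/mol. From 108 reactions of this class 121 pairs were formed and counted: a reaction energy shifts by 8.6 kcal/mol in the median, a difference by 0.7 kcal/mol (sizes only); eight in ten differences change by 1.2 kcal/mol at most; a lower member is named at B3LYP-D3(BJ)/def2-SVP in 82 pairs; at ωB97M-V/def2-TZVP that member stays lower in 77, gives way in none, and the call is too close in 5; this pair was itself counted for the class. In the case of one more pair from this class, the difference at B3LYP-D3(BJ)/def2-SVP serves as the estimate at ωB97M-V/def2-TZVP, to within 1.2 kcal/mol eight times out of ten; the lower member stays the lower in 77 of 82 pairs that can be ranked; a difference changes by 0.7 kcal/mol in the median, a reaction energy on its own shifts by 8.6 kcal/mol: at least twice as much; the accuracy of either level is not what these counts test. This pair: a change of 1.6 kcal/mol in the difference, outside the 1.2 kcal/mol that covers eight pairs in ten; no ranking can be given at B3LYP-D3(BJ)/def2-SVP; at ωB97M-V/def2-TZVP the 4-nitrophenyl member is the lower.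

How often such an estimate holds was counted on some computed cases of the class; for further cases it may hold less often.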